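Question: from the drawn structures alone, how high is the barrier of `ON[NH:2][CH2:7][O:1][CH3:4]>>[O:1]=[CH2:7].ON[NH:2][CH3:4]`, how long are the changing bonds at the saddle point, and what does the saddle point look like when held against the calculation?

The forecaster could see the structures, the bonds that change, the level and the medium; it could see no number of the calculation. The reactant `ON[NH:2][CH2:7][O:1][CH3:4]` holds the chain N2, C7, O1, C4. In the products `[O:1]=[CH2:7]` and `ON[NH:2][CH3:4]` the methyl carbon C4 sits on N2. So C4-N2 forms, C4-O1 breaks, C7-N2 breaks, and C7-O1 rises to a double bond. The four reacting atoms form a ring of four at the transition state.

The forecaster reasoned that the methyl carbon would have to be partly bonded to oxygen and nitrogen at once, with its hydrogens flattened. It reasoned that a four-membered ring with a saturated carbon as the migrating partner should be geometrically and orbitally awkward. The forecaster thought that the lone pairs next to N2 would help it reach for C4, and that the lone pair of O1 would help C7-N2 to loosen. It thought that neither help would take away the geometric penalty, and it therefore expected a costly step. On the geometry, the forecaster argued that a methyl transfer should keep both the incoming nitrogen and the leaving oxygen distant from the flattened carbon, so that C4-N2 should be long. The forecaster pictured C7-N2 as stretched as well, and it expected bond making and bond breaking to stand at equal degrees, hence a central transition state.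

Now the calculation, geometry before energy. The saddle point shows C4-N2 at 2.08 Å and C4-O1 at 2.15 Å and C7-N2 at 1.50 Å at the transition state. For what follows, by bond order is meant the Wiberg bond order in the IAO basis, by charge the IAO charge, at B3LYP-D3(BJ)/def2-SVP on the data set's geometries. Around the methyl carbon the calculation gives C4-N2 with a bond order of 0.44 at the transition state and C4-O1 with a bond order of 0.43. On the formaldehyde side it gives C7-N2 with a bond order of 0.89 and C7-O1 with a bond order of 1.16. On how far each bond has come: C4-N2 has made 44% of its change in bond order, and C4-O1 has made 56% of its change in bond order. For the remaining bond, C7-N2 has made 13% of its change in bond order. Set side by side, C4-N2 is further along than C7-N2 at the transition state, and C4-O1 is further along than C7-N2 at the transition state. As an overall figure, on average the three forming and breaking bonds stand at 38% of their change in bond order at the transition state. The charges at the two ends of the carbon-oxygen bond that breaks are a charge of -0.25 e on C4 and a charge of -0.59 e on O1.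

For the energies, the level is B3LYP-D3/TZVP in the gas phase and the energies are given in electronic energy, unless something else is named; a barrier is counted from the reactant as the data set optimised it on its own. The saddle point and the energies, at B3LYP-D3/TZVP, come from the RGD1 data set, which assigned the saddle point to this reaction with a trained classifier and reports no path followed from it at a DFT level; ours, on the data set's geometries, are the bond orders and charges, at B3LYP-D3(BJ)/def2-SVP. The calculation gives a 73.6 kcal/mol barrier in electronic energy at B3LYP-D3/TZVP in the gas phase (above the reactant as the data set optimised it on its own). Between the two sides it gives a reaction energy of 12.6 kcal/mol in electronic energy at B3LYP-D3/TZVP in the gas phase (between the molecules of the two sides, each as the data set optimised it on its own). For the back reaction it gives a 61.0 kcal/mol reverse barrier in electronic energy at B3LYP-D3/TZVP in the gas phase (above the separate products, each as the data set optimised it on its own).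

The verdicts, item by item. On the barrier: the blind forecast of 58.0 kcal/mol for the barrier in electronic energy at B3LYP-D3/TZVP in the gas phase (above the reactant as the data set optimised it on its own) came out 15.6 kcal/mol too low. On the forming bond: the blind forecast of 2.05 Å for C4-N2 at the transition state came out 0.03 Å too short, which counts as a hit. On the bond between the methylene carbon and nitrogen: the forecast of 1.95 Å for C7-N2 came out 0.45 Å too long. On the position of the saddle point: the blind forecast that the transition state would be central does not hold: the saddle point is early.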